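`C/[N+:4]([CH2-:5])=[CH:8]/[C:2](C)=O.CS[C:1]#[C:3]C`

The drawn reactants can be read atom by atom. C8 carries an acetyl group, whose carbonyl carbon is C2, and it is double-bonded to N4. N4 carries a methyl group and the methylene end C5, with a positive formal charge on N4 and a negative one on C5. In the alkyne, C1 bears a methylthio group and C3 bears a methyl group. The reaction as drawn is `C/[N+:4]([CH2-:5])=[CH:8]/[C:2](C)=O.CS[C:1]#[C:3]C>>CS[C:1]1=[C:3](C)[C@@H:8]([C:2](C)=O)[N:4](C)[CH2:5]1`. The step drawn here, read from left to right, is a 1,3-dipolar cycloaddition of an azomethine ylide to an alkyne. C8-C3 and C5-C1 are the two new bonds. The product holds a five-membered ring. In the transition state the carbonyl group on C8 is s-cis.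

How high is the saddle point between these two ends, and from which zero is that height counted? Does the height change from one level of theory to another?

The setting, unless another is named: electronic energy, ωB97M-V/def2-TZVP//B3LYP-D3(BJ)/def2-SVP, the gas phase, with a barrier measured from the separated molecules. The saddle point carries a barrier of 5.5 kcal/mol at ωB97M-V/def2-TZVP//B3LYP-D3(BJ)/def2-SVP in the gas phase, in electronic energy, above the separated molecules. The two partners also form a complex, and this minimum at the reactant end of the path is a starting point of its own. From it, the same saddle point carries a barrier of 12.3 kcal/mol at ωB97M-V/def2-TZVP//B3LYP-D3(BJ)/def2-SVP in the gas phase, in electronic energy, above the complex of the two partners. How far apart do the two zeros lie at the level of the geometries? Counted from the complex of the two partners the barrier in electronic energy at B3LYP-D3(BJ)/def2-SVP in the gas phase is 9.5 kcal/mol higher than counted from the separated molecules. One caution: in a basis of this size each partner borrows the other's basis functions once the two are close, which lowers the complex and the transition state by a few kcal/mol against the separated molecules (basis-set superposition).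

Now the zero stays at the separated molecules and the level changes. Level after level on the same structures (the saddle point and the minima on both sides, from B3LYP-D3(BJ)/def2-SVP), the barrier in electronic energy above the separated molecules in the gas phase reads 2.1 kcal/mol at B3LYP-D3(BJ)/def2-SVP, 5.1 kcal/mol at B3LYP-D3(BJ)/def2-TZVP, 3.0 kcal/mol at M06-2X/6-31G(d), 3.7 kcal/mol at PBE0-D3(BJ)/def2-TZVP and 5.5 kcal/mol at ωB97M-V/def2-TZVP. In one comparison, going from B3LYP-D3(BJ)/def2-SVP to B3LYP-D3(BJ)/def2-TZVP//B3LYP-D3(BJ)/def2-SVP, in electronic energy in the gas phase, raises the barrier, counted from the separated molecules, by 3.0 kcal/mol. In a second, going from B3LYP-D3(BJ)/def2-SVP to M06-2X/6-31G(d)//B3LYP-D3(BJ)/def2-SVP, in electronic energy in the gas phase, moves the barrier, counted from the separated molecules, by 0.9 kcal/mol: the two values count as about the same. In a third, going from B3LYP-D3(BJ)/def2-SVP to PBE0-D3(BJ)/def2-TZVP//B3LYP-D3(BJ)/def2-SVP, in electronic energy in the gas phase, raises the barrier, counted from the separated molecules, by 1.6 kcal/mol.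

There remains the place where the step leads, the ring product. The path ends with a reaction energy of -58.9 kcal/mol at B3LYP-D3(BJ)/def2-SVP in the gas phase, in electronic energy, between the minima at the two ends of the path. The step has a reaction energy of -64.6 kcal/mol at ωB97M-V/def2-TZVP//B3LYP-D3(BJ)/def2-SVP in the gas phase, in electronic energy, between the minima at the two ends of the path.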